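At the reactant end of the path the drawing shows two separate molecules, and no new bond exists between them. One is `CC[C:3]#[N+:9][N-:7]C`. Its chain of three atoms runs C3, N9, N7: C3 carries the ethyl group and is joined to N9 by a triple bond, N9 bears the formal positive charge, and N7 bears the formal negative charge and the methyl group. The other is `Fc1cc(F)cc([C:1]#[N:5])c1`, where C1 and N5 make up the cyano group, joined by a triple bond, and C1 is attached to a benzene ring with two fluorine atoms.

On the right of the arrow stands `CC[c:3]1[n:9][n:7](C)[c:1](-c2cc(F)cc(F)c2)[n:5]1`. This product holds a five-membered ring. Going round it, one meets C3, N9, N7, C1 and N5. Two bonds form: C3-N5 and N7-C1. C3-N9 and N5-C1 are the triple bonds of the drawn reactants, and both lie inside the ring of the drawn product. The step drawn here, read from left to right, is a 1,3-dipolar cycloaddition of a nitrile imine to a cyano group. Three matters stay open: where the transition state lies, how high the barrier is, and what reaction energy separates the two ends of the path.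

Two conventions apply from here on. The setting, unless another is named: electronic energy, B3LYP-D3(BJ)/def2-SVP, the gas phase, with a barrier measured from the complex of the two partners. Bond orders are Wiberg bond orders in the IAO basis and charges are IAO charges. What separates C3 from N5 and N7 from C1 at a point on the way to the transition state, and what energy does that point carry? 26% of the way along the stretch of the path in which the bonds change, the electronic energy at B3LYP-D3(BJ)/def2-SVP in the gas phase lies 10.8 kcal/mol above the complex of the two partners; C3-N5 measures 2.25 Å (bond order 0.19), N7-C1 measures 2.31 Å (0.19).

Where does the transition state lie? The transition state is reached at 29% of the stretch of the path in which the bonds change.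

How high is the barrier there? The calculation gives a barrier that comes to 10.9 kcal/mol above the complex of the two partners, in electronic energy at B3LYP-D3(BJ)/def2-SVP in the gas phase, and beside it stands a barrier that comes to 11.1 kcal/mol above the complex of the two partners, in electronic energy at ωB97M-V/def2-TZVP//B3LYP-D3(BJ)/def2-SVP in the gas phase.

How far have the two forming bonds come at that point? Early or late is judged here by the bond orders: on average the two forming bonds have come 17% of their way at the transition state (early under 40%, late over 60%), which makes it early; the place on the way, in per cent of the stretch, is a second measure. The path runs in one stage.

The atoms to read now are again C3, N5, N7 and C1. What do C3-N5 and N7-C1 measure near the close of the stretch, and what energy stands there? 99% of the way along the stretch of the path in which the bonds change, the electronic energy at B3LYP-D3(BJ)/def2-SVP in the gas phase lies 59.6 kcal/mol below the complex of the two partners; C3-N5 measures 1.39 Å (bond order 1.26), N7-C1 measures 1.44 Å (1.18). The point at 99% of that stretch is not the path's end: its energy stands 16.8 kcal/mol above the minimum at the product end of the path. The calculation finds a -76.4 kcal/mol reaction energy between the minima at the two ends of the path, in electronic energy at B3LYP-D3(BJ)/def2-SVP in the gas phase.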